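`FC(F)(F)c1ccc([N:4]=[N+:5]=[N-:6])cc1.C[C:8]#[CH:7]`

Start with the bonds, and let the labels do the work. Two new bonds are needed: N4-C8 forms and N6-C7 forms. Nothing is marked as breaking. Look at the partners now. The azide is `FC(F)(F)c1ccc([N:4]=[N+:5]=[N-:6])cc1`: N4 carries the ring with the trifluoromethyl group, N5 sits in the middle with the positive formal charge, and N6 is the terminal nitrogen with the negative one. The alkyne is `C[C:8]#[CH:7]`, where C8 bears the methyl group and C7 bears the hydrogen. Which end of the azide meets which carbon? N4 goes to the methyl-bearing C8 and N6 to C7, so the methyl group ends up next to the nitrogen that holds the aryl ring, as you see in `C[c:8]1[n:4](-c2ccc(C(F)(F)F)cc2)[n:5][n:6][cH:7]1`. At the saddle point the reacting atoms N4, N5, N6, C7 and C8 form a ring of five atoms.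

Now you want an energy, and here you have to be careful about what kind. In what comes next, energies are given in electronic energy at B3LYP-D3(BJ)/def2-SVP in the gas phase, unless something else is named, and a barrier is counted from the separated molecules. The saddle point and the minima on both sides were optimised at that level; every other level is a single point on those geometries. How high is the barrier at the geometry's own level? The calculation finds a barrier of 14.0 kcal/mol in electronic energy above the separated molecules at B3LYP-D3(BJ)/def2-SVP in the gas phase. And what does the step give back? It comes with a reaction energy in electronic energy between the separate, relaxed molecules of the two sides at B3LYP-D3(BJ)/def2-SVP in the gas phase that comes to -68.9 kcal/mol.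

How far does the number depend on the level you name? Take the levels one by one, beginning with the one that keeps the basis set. On the same geometries you obtain a barrier of 14.1 kcal/mol in electronic energy above the separated molecules at PBE0-D3(BJ)/def2-SVP//B3LYP-D3(BJ)/def2-SVP in the gas phase. Against the starting level, in electronic energy in the gas phase, the change from B3LYP-D3(BJ)/def2-SVP to PBE0-D3(BJ)/def2-SVP//B3LYP-D3(BJ)/def2-SVP moves the barrier, counted from the separated molecules, by 0.1 kcal/mol, which counts as about the same. Next, the same name with the other basis set: you get a barrier of 16.7 kcal/mol in electronic energy above the separated molecules at PBE0-D3(BJ)/def2-TZVP//B3LYP-D3(BJ)/def2-SVP in the gas phase. Here in electronic energy in the gas phase, the change from B3LYP-D3(BJ)/def2-SVP to PBE0-D3(BJ)/def2-TZVP//B3LYP-D3(BJ)/def2-SVP raises the barrier, counted from the separated molecules, by 2.7 kcal/mol. What about the two remaining levels? One of them returns a barrier of 21.6 kcal/mol in electronic energy above the separated molecules at ωB97X-D/def2-TZVP//B3LYP-D3(BJ)/def2-SVP in the gas phase, and in electronic energy in the gas phase, the change from B3LYP-D3(BJ)/def2-SVP to ωB97X-D/def2-TZVP//B3LYP-D3(BJ)/def2-SVP raises the barrier, counted from the separated molecules, by 7.6 kcal/mol. The other one shows a barrier of 22.8 kcal/mol in electronic energy above the separated molecules at M06-2X/def2-TZVP//B3LYP-D3(BJ)/def2-SVP in the gas phase. For this level, in electronic energy in the gas phase, the change from B3LYP-D3(BJ)/def2-SVP to M06-2X/def2-TZVP//B3LYP-D3(BJ)/def2-SVP raises the barrier, counted from the separated molecules, by 8.8 kcal/mol.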